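`C/[N:9]=[CH:1]/[CH:6]=[C:2](/c1cccc(C#N)c1)[CH3:4]>>C[NH:9]/[CH:1]=[CH:6]\[C:2](c1cccc(C#N)c1)=[CH2:4]`

`C/[N:9]=[CH:1]/[CH:6]=[C:2](/c1cccc([N+](=O)[O-])c1)[CH3:4]>>C[NH:9]/[CH:1]=[CH:6]\[C:2](c1cccc([N+](=O)[O-])c1)=[CH2:4]`

Each of the two reactions drawn here, read from left to right, is a [1,5] sigmatropic shift of hydrogen from a methyl group, cis to the imine carbon and facing the lone pair of nitrogen, to the nitrogen of a 1-azadiene, giving a dienamine.

Start with what stays the same in both reactions. Each molecule has a chain of four atoms, N9, C1, C6 and C2, with double bonds at C1-N9 and C2-C6 and a single bond at C6-C1 between them. A methyl group is attached to N9, and C1 and C6 carry one hydrogen each. C2 carries a methyl carbon, C4, and a substituted phenyl ring. The hydrogen that changes partners is H4, one of the three on C4. The H4-N9 bond forms and the H4-C4 bond breaks. The drawn double bonds change places along the chain: C4-C2 rises to a double bond, C6-C1 rises to a double bond, C2-C6 drops to a single bond and C1-N9 drops to a single bond.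

The one group that differs is on the phenyl ring: the 3-cyanophenyl member has a cyano group there and the 3-nitrophenyl member a nitro group. Each stands on the ring carbon two ring bonds from the carbon attached to C2. The cyano carbon or the nitro nitrogen therefore lies four bonds from C2, on an atom that gains or loses no bond in the reaction.

Each product is a dienamine, with H4 and the methyl group on N9, a methylene end at C4, and the substituted ring on C2.

Two barriers that lie 1.0 kcal/mol or less apart count as too close to call; one set of geometries, from the gas phase, serves both media; all barriers here are electronic energies from one level, B3LYP-D3(BJ)/def2-SVP; the zero of both barriers is the reactant at its lowest located minimum.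

The 3-cyanophenyl member comes to a barrier of 25.1 kcal/mol in the gas phase, the 3-nitrophenyl member to one of 24.2 kcal/mol; the gap, 0.9 kcal/mol, is too close to call.

In a conductor-like polarizable continuum model of acetonitrile, the 3-cyanophenyl member has a barrier of 26.8 kcal/mol and the 3-nitrophenyl member one of 24.7 kcal/mol; the gap is 2.1 kcal/mol, and the lower barrier is the 3-nitrophenyl member's.

Between the gas phase and the conductor-like model of acetonitrile the two barriers move by +1.7 kcal/mol (the 3-cyanophenyl member) and +0.5 kcal/mol (the 3-nitrophenyl member); the gap between the two, counted as the 3-nitrophenyl member's barrier less the 3-cyanophenyl member's, changes from -0.9 kcal/mol to -2.1 kcal/mol, by 1.2 kcal/mol.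

Among 163 counted pairs that 135 reactions of the class form, the sizes of the moves have these medians: 0.5 kcal/mol for a barrier, 0.4 kcal/mol for a gap; for eight of ten gaps the move is 1.0 kcal/mol or less; of the 91 pairs with a called gap in the gas phase the order is the same in the conductor-like model of acetonitrile for 85, the other way round for none and too close to call for 6; the class's count takes in this pair too.

As for a further pair of this class, carry the gap over from the gas phase to the conductor-like model of acetonitrile unchanged and allow 1.0 kcal/mol, which covers eight cases of ten; the barriers themselves move somewhat further: 0.5 kcal/mol in the median against 0.4 kcal/mol, less than twice as far; none of these numbers says how accurate the continuum model is.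

Worked on this pair: a move of 1.2 kcal/mol, beyond the allowance of 1.0 kcal/mol; the order of the two is too close to call in the gas phase and called in the conductor-like model of acetonitrile, with the 3-nitrophenyl member the lower.

How often such an estimate holds was counted on some computed cases of the class; for further cases it may hold less often.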